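`Fc1c(F)c(F)c([N:7]=[N+:3]=[N-:8])c(F)c1F.CS(=O)(=O)[C:2]#[N:5]`

What does swapping pentafluorophenyl for 4-chlorophenyl do to the ring closure of an aryl azide with this nitrile?

Let us begin with what both reactions share. The partner is the same nitrile, `CS(=O)(=O)[C:2]#[N:5]`, whose carbon C2 carries the methylsulfonyl group and is triply bonded to N5. The azide unit is the same too: a chain N7, N3, N8 with the aryl group on N7. The reaction as drawn for the pentafluorophenyl member is `Fc1c(F)c(F)c([N:7]=[N+:3]=[N-:8])c(F)c1F.CS(=O)(=O)[C:2]#[N:5]>>CS(=O)(=O)[c:2]1[n:7](-c2c(F)c(F)c(F)c(F)c2F)[n:3][n:8][n:5]1`. Two bonds form, N7-C2 and N8-N5, and the chain and the nitrile end up in one ring. Each product carries a five-membered ring of four nitrogens and one carbon.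

Only the aryl group differs. The azide `Fc1c(F)c(F)c([N:7]=[N+:3]=[N-:8])c(F)c1F` has five fluorine atoms on its aryl ring, and the 4-chlorophenyl member starts from `Clc1ccc([N:7]=[N+:3]=[N-:8])cc1`, with one chlorine at the ring position opposite N7. The changed group stands directly on N7, an atom at which a new bond forms, and N8 lies two bonds away from it along the chain.

That leaves three questions. Does the barrier move, and in which direction? Does the swap show at N7-C2, the bond at the changed atom? What happens at N8-N5, at the other end of the chain?

Take the energies now. Unless something else is named, an energy here is an electronic energy at ωB97M-V/def2-TZVP on geometries from B3LYP-D3(BJ)/def2-SVP in the gas phase and a barrier is counted from the separated molecules. In the calculation, going from the pentafluorophenyl member to the 4-chlorophenyl member raises the barrier in electronic energy above the separated molecules at ωB97M-V/def2-TZVP//B3LYP-D3(BJ)/def2-SVP in the gas phase by 1.4 kcal/mol, from 15.8 kcal/mol to 17.2 kcal/mol.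

Now the transition states, bond by bond, beginning at the changed atom. The optimised structures have lengths of 1.86 Å for N7-C2 and 2.27 Å for N8-N5 at the transition state of the pentafluorophenyl member, and lengths of 1.88 Å for N7-C2 and 2.22 Å for N8-N5 at the transition state of the 4-chlorophenyl member. Bond orders are Wiberg bond orders in the IAO basis, at B3LYP-D3(BJ)/def2-SVP. Set side by side, the two members are about the same in the N7-C2 distance, the mean share of their change in bond order that the two forming bonds have made and the synchronicity, all at the transition state.

At the other end of the chain the bond in question is N8-N5: N8-N5 at the transition state of the pentafluorophenyl member, 2.27 Å, is longer than that bond at the transition state of the 4-chlorophenyl member, 2.22 Å.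

And where do these saddle points sit on the path? The transition state is early in both members.

Then comes the end of the step. The reaction energy in electronic energy between the separate, relaxed molecules of the two sides at ωB97M-V/def2-TZVP//B3LYP-D3(BJ)/def2-SVP in the gas phase for the pentafluorophenyl member, -36.5 kcal/mol, is higher than that for the 4-chlorophenyl member, -37.6 kcal/mol.

A second pair of barriers comes from the method used for the geometries: the barrier in electronic energy above the separated molecules at B3LYP-D3(BJ)/def2-SVP in the gas phase for the pentafluorophenyl member, 8.6 kcal/mol, and that for the 4-chlorophenyl member, 9.2 kcal/mol, are about the same.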